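Let us draw the step on the board: `CO/[CH:3]=[CH:2]/[CH:8]=[CH2:6].FC[CH:1]=[O:7]>>CO[C@H:3]1[CH:2]=[CH:8][CH2:6][C@H:1](CF)[O:7]1`. The forecaster thought of the methoxy group on C3, which should push electron density through the diene. As drawn, from left to right, this step is a hetero-Diels-Alder reaction of a diene with a heterodienophile. Partner A is `[CH2:6]=[CH:8]/[CH:2]=[CH:3]/OC`, which bears C2, C3, C6 and C8, and partner B is `[O:7]=[CH:1]CF`, which bears C1 and O7.

Before going on, we read the drawing. Two new bonds are drawn, C6-C1 and C3-O7. The product is a six-membered ring that holds one oxygen. C3 keeps its methoxy group and C1 keeps its fluoromethyl group. In the drawing, C8-C2 rises to a double bond. C6-C8 and C2-C3 each drop to a single bond, and C1-O7 drops to a single bond.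

Now let us follow the forecaster's line of thought along that drawing. The forecaster reasoned that C6 should be the most nucleophilic carbon of partner A since it lies remote from the methoxy group. It reasoned that C1 should be the electrophilic end of partner B since the fluoromethyl group would polarize the carbonyl further. The forecaster concluded that C6-C1 should form well ahead of C3-O7. It pictured C6-C1 as a fairly advanced partial bond at the transition state and C3-O7 as a long contact that would be barely developed. For the climb, the forecaster reasoned that the fluoromethyl group would lower the acceptor orbital and that strong polarization would reduce the cost. The forecaster concluded that the transition state should be early since one bond would still be long and ring closure would be incomplete.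

We leave all of that standing on the left of the board and turn to the calculation, starting with the overall course of the reaction. The path runs in one stage. We go straight to the saddle point on that path, which has a single imaginary frequency of 491i cm-1. Take the carbon-carbon closure, where the optimised structure has a C6-C1 distance of 1.99 Å at the transition state. The forecast of 2.05 Å for C6-C1 is 0.06 Å longer than the calculated value and counts as a hit. For the other new bond, the same structure has a C3-O7 distance of 2.18 Å. The forecast of 2.55 Å for C3-O7 is 0.37 Å longer than the calculated value. We write the product values beside these two, a C6-C1 distance of 1.52 Å at the product end of the path and a C3-O7 distance of 1.41 Å.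

Lengths alone leave us wanting a second yardstick, so let us define one for the rest of the board: charges are IAO charges and bond orders are Wiberg bond orders in the IAO basis, at B3LYP-D3(BJ)/def2-SVP. The two new bonds show a C6-C1 bond order of 0.49 at the transition state and a C3-O7 bond order of 0.23. C6-C1 has made 49% of its change in bond order, and C3-O7 has made 24% of its change in bond order. On average the two forming bonds stand at 37% of their change in bond order. The blind forecast that the transition state would be early holds: the transition state is early.

Let us fill in the remaining bonds of the ring. Partner A shows a C8-C2 bond order of 1.44 at the transition state, a C6-C8 bond order of 1.39 and a C2-C3 bond order of 1.38. The carbonyl of partner B shows a C1-O7 bond order of 1.44.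

Next we write up charges, each atom with its pair of values. For the oxygen of partner B we put down O7 with a charge of -0.38 e at the reactant end of the path, then O7 with a charge of -0.51 e at the transition state. For the carbon that bears the methoxy group we put down C3 with a charge of 0.07 e at the reactant end of the path, then C3 with a charge of 0.20 e at the transition state.

That leaves the energies, and we need to fix our terms for them. What follows is electronic energy at ωB97M-V/def2-TZVP on geometries from B3LYP-D3(BJ)/def2-SVP in the gas phase, with each barrier counted from the separated molecules, wherever nothing else is named. This step's numbers are for its exo transition state. Across the whole step, the two sides of the drawing stand apart by a reaction energy of -33.8 kcal/mol between the separate, relaxed molecules of the two sides, in electronic energy at ωB97M-V/def2-TZVP//B3LYP-D3(BJ)/def2-SVP in the gas phase. Now we ask what it costs to bend the partners into their saddle-point shapes. The electronic distortion energy of partner A at B3LYP-D3(BJ)/def2-SVP in the gas phase, 23.4 kcal/mol, is larger than that of partner B, 15.1 kcal/mol. Against that cost we write an electronic interaction energy of -26.3 kcal/mol between the two distorted partners at the transition state at B3LYP-D3(BJ)/def2-SVP in the gas phase. Then comes the climb itself, and we put up two figures for it. The opening figure is a barrier that comes to 12.1 kcal/mol above the separated molecules, in electronic energy at B3LYP-D3(BJ)/def2-SVP in the gas phase. The closing figure is a barrier that comes to 17.4 kcal/mol above the separated molecules, in electronic energy at ωB97M-V/def2-TZVP//B3LYP-D3(BJ)/def2-SVP in the gas phase. The blind forecast of 21.0 kcal/mol for the barrier in electronic energy above the separated molecules at ωB97M-V/def2-TZVP//B3LYP-D3(BJ)/def2-SVP in the gas phase lies 3.6 kcal/mol over the calculated value.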